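What sits at the reacting atoms as drawn? The step reads `C=C[CH2:6][CH2:1][N+:8](C)(C)[O-:9]>>C=C[CH:6]=[CH2:1].C[N:8](C)[OH:9]`. As drawn, from left to right, this step is a Cope elimination.

The reactant `C=C[CH2:6][CH2:1][N+:8](C)(C)[O-:9]` is an amine oxide. N8 carries two methyl groups, O9 and the methylene carbon C1, and it bears the formal positive charge. O9 is bonded to N8 alone and bears the formal negative charge. C1 is bonded to N8 and to C6, and has two hydrogens besides. C6 is a second methylene carbon: it holds H6, one further hydrogen and a vinyl group.

How are the reacting atoms linked in the reactant? They form one open chain: H6 on C6, C6 on C1, C1 on N8, N8 on O9. The vinyl group stands on the carbon end of that chain, and the negatively charged oxygen is the atom at its other end.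

Which bonds change? Two bonds break, H6-C6 and C1-N8. One bond forms, H6-O9, and with it H6 passes from carbon to oxygen. C6-C1 rises to a double bond. The nitrogen-oxygen bond, the two methyl groups and the vinyl group stay as drawn, C1 keeps its two hydrogens, and C6 keeps its remaining one.

What is new on the product side? The step yields two neutral molecules: the diene `C=C[CH:6]=[CH2:1]`, whose new double bond C6-C1 stands next to the double bond of the vinyl group, and the hydroxylamine `C[N:8](C)[OH:9]`, in which O9 bears the former H6 and N8 carries no formal charge.

On geometries from B3LYP-D3(BJ)/def2-SVP throughout: electronic energies in the gas phase, with barriers from the reactant at its lowest located minimum. From B3LYP-D3(BJ)/def2-SVP to B3LYP-D3(BJ)/def2-TZVP this step's barrier goes from 16.0 kcal/mol to 19.7 kcal/mol: by +3.7 kcal/mol. Over 58 steps of the class, computed alike, that change has a median of +2.9 kcal/mol; its middle eight tenths run from +1.7 kcal/mol to +3.7 kcal/mol: this step lies at the upper edge of that span. What to allow for on a next step of this class computed alike: 1.2 kcal/mol around the barrier at B3LYP-D3(BJ)/def2-SVP with the class's median added, as in eight of ten or more of these steps. For this step the sum is 18.9 kcal/mol and the barrier at B3LYP-D3(BJ)/def2-TZVP 19.7 kcal/mol: 0.8 kcal/mol apart, within the allowance.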